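Here is the molecule: `c1c(NC(Nc2c([cH:4][c:3](c(c2)Cl)[NH:5][C:1]([c:2]2sccc2)=[O:7])OC)=O)ncc(n1)C#N` Walk it from the nitrile end. The nitrile sits on a pyrazine ring, a urea links that ring to a benzene ring, and the benzene ring also carries a methoxy group and a chlorine. Beside the chlorine, C3 holds N5; N5 holds H5 and C1; C1 holds O7 and C2, which belongs to the thiophene ring. The moving part is C1-N5. What happens here is a rotation around the carbon-nitrogen bond in an N-aryl amide. Start and end are drawn alike, and every atom keeps its bonds. Behind the energies and geometries stands OrbMol v2, which is a neural network potential.

The forecaster read C1-N5 as the amide bond itself and reasoned that turning it breaks the overlap between the nitrogen lone pair and the carbonyl. The start, with H5 beside O7, looked like the less favoured cis-type form, its aryl ring crowding the thiophene and twisted out of the amide plane. The end, with C3 beside O7, looked like the usual trans-type anilide, clearly more stable, with the ring lying nearly flat, the hydrogen on C4 touching O7 weakly and H5 pointing at the chlorine for a mild attraction. The forecaster thought both rings compete for the amide's electrons, which trims the barrier somewhat, and took the climb from the start as the climb from the trans-type form minus the gap between the forms. At the saddle, the nitrogen was pictured going pyramidal and giving up its partial double bond, which stretches C1-N5 to a near single-bond length. The remote urea, cyanopyrazine and methoxy groups were set aside as minor, apart from a slight pull of electrons off the nitrogen.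

Now open the calculation, and begin by sorting out which form is which. In the first minimum H5 stands on the side of O7, and in the second minimum C3 does. Energy comes next in these notes. The scale is gas-phase electronic energy, from the starting form. The turn costs a 12.4 kcal/mol barrier. The path began from a single initial conformer. For the barrier the forecast came to 13.0 kcal/mol, 0.6 kcal/mol too high. Then the balance from end to end. The end lies 5.3 kcal/mol below the start, which leaves 17.7 kcal/mol for the reverse step. The guess for end minus start, -5.0 kcal/mol, turned out 0.3 kcal/mol too high.

On to the geometry, starting with the bond that turns. At the transition state C1-N5 stands at 1.45 Å; it is 1.38 Å in the first minimum and 1.37 Å in the second minimum. For the axis at the transition state the forecast stood at 1.44 Å, 0.01 Å too short. Two angles track the motion, one for each group on the hinge atom. The torsion angle O7-C1-N5-H5 reads 50° at the saddle point, against about -5° in the first minimum and about -175° in the second minimum. The dihedral angle O7-C1-N5-C3 runs from about -160° in the first minimum to -77° at the saddle and to about 5° in the second minimum. At the saddle point both groups on N5 lean toward O7, one on each face of the carbonyl plane. One check remains on the hinge atom. At the saddle point the angle sum at N5 comes to about 340°; it is 355° in the first minimum and 360° in the second minimum. Just one of the two paths over the top was computed. Over on the carbonyl carbon, two neighbours are worth writing down. C1-O7 stands at 1.20 Å at the transition state, against 1.21 Å in the first minimum and 1.22 Å in the second minimum, and C1-C2 measures 1.46 Å in the transition structure, against 1.49 Å in the first minimum and 1.49 Å in the second minimum. Does the benzene ring sit still through all this? A turn about C3-N5 comes with the motion, and the departure from flat about C3-N5 runs from about 65° in the first minimum to about 30° in the transition structure and to about 5° in the second minimum. One footnote for the margin of these notes. The potential aims to copy ωB97M-V in def2-TZVPD.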